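What barrier and what transition state does one reach from the structures of the step `Clc1ccc([N:3]=[N+:9]=[N-:7])cc1.FC(F)C[C:1]#[CH:8]>>FC(F)C[c:1]1[n:3](-c2ccc(Cl)cc2)[n:9][n:7][cH:8]1`, and how does the calculation answer?

At first sight the forecaster thought that neither molecule would bring much activation to the step. It reasoned that the fluorine atoms of the side chain should lower the alkyne orbitals a little, and that they should have no conjugation with the triple bond. The forecaster judged that the chlorine on the aryl ring should leave the character of the azide unchanged.

As drawn, from left to right, this step is a 1,3-dipolar cycloaddition of an azide to an alkyne.

Partner A is `[N-:7]=[N+:9]=[N:3]c1ccc(Cl)cc1`, which bears N3, N7 and N9, and partner B is `[CH:8]#[C:1]CC(F)F`, which bears C1 and C8. The drawn structures fix the atoms that matter. N3 carries the aryl ring and stands at one end of the azide chain, N9 stands in its middle and N7 stands at its far end. C1 is the inner carbon of the triple bond and carries the side chain, a methylene group bound to a carbon with two fluorine atoms, while C8 is the terminal carbon and carries the hydrogen. In the drawing N3-C1 forms and N7-C8 forms. The new ring of the product has five atoms. In the product N3 bears the aryl ring and its neighbour C1 bears the side chain.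

The forecaster reasoned that the distortion needed to bend both molecules toward the cycloaddition geometry would dominate the barrier. From that cost it inferred a single value for the barrier. The forecaster argued that C8 should have the larger orbital coefficient in the relevant alkyne orbital. It mistook N7 for the more nucleophilic end, which in an azide is the substituted nitrogen, here N3. The forecaster expected N7-C8 to be a little shorter than N3-C1 at the transition state. The forecaster reasoned that a strongly exothermic step with both forming bonds still long against their final lengths should pass through an early transition state.

Energies come next: unless something else is named, an energy here is an electronic energy at PBE0-D3(BJ)/def2-TZVP on geometries from B3LYP-D3(BJ)/def2-SVP in the gas phase and a barrier is counted from the separated molecules. Across the whole step the calculation finds a reaction energy of -73.5 kcal/mol at PBE0-D3(BJ)/def2-TZVP//B3LYP-D3(BJ)/def2-SVP in the gas phase, in electronic energy, between the separate, relaxed molecules of the two sides.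

The distortion of each partner comes next. The electronic distortion energy of partner A at B3LYP-D3(BJ)/def2-SVP in the gas phase, 19.5 kcal/mol, is larger than that of partner B, 8.2 kcal/mol. The 19.5 kcal/mol of electronic energy to distort partner A, the 8.2 kcal/mol of electronic energy to distort partner B and the electronic interaction energy of -14.0 kcal/mol between them add up to the barrier of 13.7 kcal/mol in electronic energy above the separated molecules at B3LYP-D3(BJ)/def2-SVP in the gas phase.

Next come four continuum models. Going from the gas phase to a conductor-like polarizable continuum model of acetonitrile at B3LYP-D3(BJ)/def2-SVP, in electronic energy, raises the barrier, counted from the separated molecules, by 1.6 kcal/mol. With a second model, going from the gas phase to the SMD (solvation model based on density) continuum model of acetonitrile at B3LYP-D3(BJ)/def2-SVP, in electronic energy, moves the barrier, counted from the separated molecules, by 0.6 kcal/mol: the two values count as about the same. For the other solvent, going from the gas phase to a conductor-like polarizable continuum model of toluene at B3LYP-D3(BJ)/def2-SVP, in electronic energy, moves the barrier, counted from the separated molecules, by 0.9 kcal/mol: the two values count as about the same. With its second model, going from the gas phase to the SMD (solvation model based on density) continuum model of toluene at B3LYP-D3(BJ)/def2-SVP, in electronic energy, moves the barrier, counted from the separated molecules, by 0.0 kcal/mol: the two values count as about the same.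

Then the barrier across several levels of theory. One set of structures, the saddle point and the minima on both sides as optimised at B3LYP-D3(BJ)/def2-SVP, gives a barrier in electronic energy above the separated molecules in the gas phase of 13.7 kcal/mol at B3LYP-D3(BJ)/def2-SVP, 18.3 kcal/mol at B3LYP/6-31G(d), 19.5 kcal/mol at M06-2X/6-311+G(d,p), 17.8 kcal/mol at ωB97X-D/def2-SVP and 16.5 kcal/mol at PBE0-D3(BJ)/def2-TZVP. The blind forecast of 27.0 kcal/mol for the barrier in electronic energy above the separated molecules at PBE0-D3(BJ)/def2-TZVP//B3LYP-D3(BJ)/def2-SVP in the gas phase proved 10.5 kcal/mol too high.

The path itself comes next. The path runs in one stage, and at its saddle point the reacting atoms form a ring of five atoms. The saddle point has N7-C8 measuring 2.10 Å at the transition state. The forecast of 2.15 Å for N7-C8 proved 0.05 Å too long, which counts as a hit. At the other end of the forming ring the optimised structure has N3-C1 measuring 2.25 Å. The forecast of 2.30 Å for N3-C1 proved 0.05 Å too long, which counts as a hit. The ring closes with N7-C8 measuring 1.36 Å at the product end of the path and N3-C1 measuring 1.37 Å.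

Bond order is the measure of how far each bond has come: bond orders are Wiberg bond orders in the IAO basis and charges are IAO charges, at B3LYP-D3(BJ)/def2-SVP. The forming bonds show a bond order of 0.34 for N7-C8 at the transition state and a bond order of 0.25 for N3-C1. The bonds already present in the partners stand at a bond order of 1.41 for N3-N9, a bond order of 2.12 for N9-N7 and a bond order of 2.52 for C1-C8. Between the partners, partner A has taken up 0.03 e of charge at the transition state and partner B has given up 0.03 e of charge at the transition state. N7-C8 stands at 25% of its change in bond order at the transition state, and N3-C1 stands at 20% of its change in bond order. The two forming bonds have made 23% of their change in bond order on average. The blind forecast that the transition state would be early holds: the transition state is early.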